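Let us start with what stands on the board. We have `N[O:1][CH3:5]`, where O1 carries an amino group on one side and the methyl carbon C5 on the other. Beside it we draw `C[CH:6]=[O:9]`, where the carbonyl carbon C6 bears a methyl group and a hydrogen and is doubly bonded to O9. The product is `C[C@H:6]([O:9][CH3:5])[O:1]N`. In it C6 holds two oxygen atoms: O9, which now carries the methyl carbon C5, and O1, which keeps its amino group.

We read the changes off the two sides of the arrow. C5-O1 breaks. O1-C6 forms, and C5-O9 forms. C6-O9 drops to a single bond. So the methyl group leaves one oxygen for the other while the oxygen it leaves attaches itself to the carbonyl carbon. At the saddle point the reacting atoms O1, C5, O9 and C6 form a ring of four atoms.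

The saddle point and the minima on both sides of it are optimised at B3LYP-D3(BJ)/def2-SVP; every further level is a single point on those structures. Now we need an energy, and a convention for it: energies are given in electronic energy at B3LYP-D3(BJ)/def2-SVP in the gas phase, unless something else is named, and a barrier is counted from the separated molecules.

What do we want to know? How high is the barrier for passing a methyl group across this four-atom ring? What does each of the other levels make of the very same structures? And what is the share of the dispersion term?

We begin at the geometry's own level, where we find a 60.0 kcal/mol barrier in electronic energy above the separated molecules at B3LYP-D3(BJ)/def2-SVP in the gas phase. Leaving the dispersion term out, we have a 64.4 kcal/mol barrier in electronic energy above the separated molecules at B3LYP/def2-SVP//B3LYP-D3(BJ)/def2-SVP in the gas phase. Next on our board stands a 67.1 kcal/mol barrier in electronic energy above the separated molecules at M06-2X/def2-TZVP//B3LYP-D3(BJ)/def2-SVP in the gas phase. The fourth entry is a 64.6 kcal/mol barrier in electronic energy above the separated molecules at ωB97M-V/def2-TZVP//B3LYP-D3(BJ)/def2-SVP in the gas phase.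

Now we write the differences against the geometry's own level, in the same order. For the dispersion term, at B3LYP-D3(BJ)/def2-SVP, in electronic energy, the D3(BJ) dispersion term lowers the barrier, counted from the separated molecules, by 4.4 kcal/mol. Then, going from B3LYP-D3(BJ)/def2-SVP to M06-2X/def2-TZVP//B3LYP-D3(BJ)/def2-SVP, in electronic energy in the gas phase, raises the barrier, counted from the separated molecules, by 7.1 kcal/mol. Finally, going from B3LYP-D3(BJ)/def2-SVP to ωB97M-V/def2-TZVP//B3LYP-D3(BJ)/def2-SVP, in electronic energy in the gas phase, raises the barrier, counted from the separated molecules, by 4.6 kcal/mol.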